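Which bonds have to be made and which broken, by atom label, in `[CH:4]#[CH:6].CO[B:1](OC)[Cl:8]>>CO[B:1](OC)/[CH:4]=[CH:6]\[Cl:8]`, and what stands at the reacting atoms on each side? As drawn, from left to right, this step is a haloboration of an alkyne, boron and the halogen adding to one side over four centres. C4-B1 and C6-Cl8 are the two new bonds on the product side, and B1-Cl8 is the one bond gone. On the left stand two separate molecules. One is ethyne, `[CH:4]#[CH:6]`, whose carbons C4 and C6 are joined by a triple bond and each carry one hydrogen. The other is `CO[B:1]([Cl:8])OC`, a chloroborane in which B1 carries two methoxy groups, bound through oxygen, and Cl8. On the right stands one molecule, `CO[B:1](/[CH:4]=[CH:6]\[Cl:8])OC`. Cl8 passes from B1 to C6, and C4-C6 drops to a double bond. In the product C4 carries B1 and one hydrogen, C6 carries Cl8 and one hydrogen, and B1 has three neighbours: C4 and the two methoxy oxygens.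

Only the level of the energy changes: the geometries are those of B3LYP-D3(BJ)/def2-SVP; electronic energies in the gas phase are used throughout; a reaction energy is the difference between the separate, relaxed molecules of the two sides. This step's reaction energy reads -20.2 kcal/mol at B3LYP-D3(BJ)/def2-SVP and -17.3 kcal/mol at B3LYP-D3(BJ)/def2-TZVP: a shift of +2.9 kcal/mol. Within the class, over 62 counted steps, the shift has its median at +3.1 kcal/mol; +2.4 kcal/mol to +4.0 kcal/mol holds eight of ten; this step is among those counted and lies inside that span. On a further step of the class, the class's rule gives its reaction energy at B3LYP-D3(BJ)/def2-TZVP as the one at B3LYP-D3(BJ)/def2-SVP plus 3.1 kcal/mol, usually to within 0.9 kcal/mol, that span's farthest reach from its median; the margin is on the shift between the two levels alone, not on how accurate either level is. On this step: -20.2 kcal/mol plus 3.1 kcal/mol gives -17.1 kcal/mol; at B3LYP-D3(BJ)/def2-TZVP the calculation gives -17.3 kcal/mol; the difference, 0.2 kcal/mol, is inside the margin.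

How often such an estimate holds was counted on some computed cases of the class; for further cases it may hold less often.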